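`C[C:2](=O)[O:5]/[CH:7]=[CH:9]\[C:4](c1ccoc1)=[O:3]>>C[C:2](=O)[O:3]/[C:4](c1ccoc1)=[CH:9]\[CH:7]=[O:5]`

`C[C:2](=O)[O:5]/[CH:7]=[CH:9]\[C:4](c1ccccn1)=[O:3]>>C[C:2](=O)[O:3]/[C:4](c1ccccn1)=[CH:9]\[CH:7]=[O:5]`

Read from left to right, both reactions drawn here are of one class: each is a 1,5-shift of an acyl group between the two oxygens of an enol ester of a 1,3-dicarbonyl compound.

The single change between the two structures is the ring on C4: a 3-furyl group in the 3-furyl member, a 2-pyridyl group in the 2-pyridyl member. The 3-furyl group is a five-membered ring with one oxygen, attached through a carbon that has no bond to that oxygen. The 2-pyridyl group is a six-membered ring with one nitrogen, attached through the carbon bonded to that nitrogen. Each reactant joins a ketone and an enol ester in one chain. C4 is the ketone carbon and carries O3 as its carbonyl oxygen; C4 is bonded to C9, C9 is double-bonded to C7, and C7 carries O5, the ester oxygen, which holds the acetyl group through C2. In both reactions the O3-C2 bond forms and the O5-C2 bond breaks. C4-C9 rises to a double bond and C7-O5 rises to a double bond; O3-C4 drops to a single bond and C9-C7 drops to a single bond. The varied ring sits next to a reacting atom: C4 is bonded to O3, an end of the forming bond. Each product is an enol ester, with the acetyl group on O3, and an aldehyde at C7.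

Two barriers that lie 1.0 kcal/mol or less apart count as too close to call; either member's barrier starts from the reactant at its lowest located minimum; each structure is the one optimised in the gas phase, with the solvent model added by a single-point calculation; the kind of energy and the level stay the same throughout: electronic energy, at B3LYP-D3(BJ)/def2-SVP.

The 3-furyl member's barrier stands at 13.3 kcal/mol and the 2-pyridyl member's at 14.4 kcal/mol in the gas phase; between the two lies a gap of 1.1 kcal/mol, the 3-furyl member being the lower.

For the 3-furyl member the barrier in a conductor-like polarizable continuum model of acetonitrile is 15.0 kcal/mol, for the 2-pyridyl member it is 15.5 kcal/mol: the two lie 0.5 kcal/mol apart, too close to call.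

Set against the gas phase, the conductor-like model of acetonitrile moves the 3-furyl member's barrier by +1.7 kcal/mol and the 2-pyridyl member's by +1.1 kcal/mol; the gap, the 2-pyridyl member's barrier less the 3-furyl member's, goes from +1.1 kcal/mol to +0.5 kcal/mol: a move of 0.6 kcal/mol.

Among 311 counted pairs that 235 reactions of the class form, barriers move by 0.5 kcal/mol in the median, gaps by 0.3 kcal/mol, each taken without its sign; in eight of ten pairs the gap moves by 0.8 kcal/mol at most; the order that is called in the gas phase, in 175 pairs, stands in the conductor-like model of acetonitrile in 149, is turned round in none and is too close to call in 26; the count takes in this pair too.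

Turning to a further pair of the class, what the gap is in the gas phase serves as the estimate in the conductor-like model of acetonitrile, and eight of ten stay within 0.8 kcal/mol of that; a single barrier moves further, though by less than twice as much: 0.5 kcal/mol in the median against 0.3 kcal/mol; these numbers leave aside how near the continuum model comes to the truth.

With 0.6 kcal/mol, the move of this pair's gap lies within the allowance of 0.8 kcal/mol; the order of the two is called in the gas phase and too close to call in the conductor-like model of acetonitrile.

How often such an estimate holds was counted on some computed cases of the class; for further cases it may hold less often.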